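`CCC(=O)[C:8](=[CH2:2])[CH2:6][N+:5](C)(C)[O-:9]>>CCC(=O)[C:8]([CH2:2][O:9][N:5](C)C)=[CH2:6]`

`CC(=O)OC[C:8](=[CH2:2])[CH2:6][N+:5](C)(C)[O-:9]>>CC(=O)OC[C:8]([CH2:2][O:9][N:5](C)C)=[CH2:6]`

The two reactions drawn here belong to one class: read from left to right, each is a [2,3]-Meisenheimer rearrangement of an allylic amine oxide.

The propanoyl member and the acetoxymethyl member share one reacting core. In each reactant, N5 bears a positive formal charge and carries two methyl groups, the negatively charged O9 and the methylene carbon C6; C6 is bonded to C8, and C8 is joined by a double bond to the terminal methylene carbon C2. The bond changes are the same in both reactions: C2-O9 forms, C6-N5 breaks, C2-C8 drops to a single bond and C8-C6 rises to a double bond. The one group that differs stands on C8. In the propanoyl member, the carbonyl carbon of a propanoyl group is bonded directly to C8. In the acetoxymethyl member, a methylene carbon links C8 to the oxygen of an acetate ester. C8 belongs to neither C2-O9 nor C6-N5; it is bonded to C2 and C6, the carbon atoms of those two bonds. Each product is a neutral molecule: N5 retains its two methyl groups and is bonded to O9, O9 is bonded to C2, and the varied group remains on C8.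

At 1.0 kcal/mol or less a gap counts as too close to call; both kinds of energy are computed on one set of geometries, optimised at B3LYP-D3(BJ)/def2-SVP, with the harmonic frequencies from there; either member's barrier starts from the reactant at its lowest located minimum; all barriers here come from one level, B3LYP-D3(BJ)/def2-SVP, in the gas phase; the free energies are for 298.15 K, each molecule taken as an ideal gas at 1 atm.

The propanoyl member's barrier stands at 10.0 kcal/mol and the acetoxymethyl member's at 13.8 kcal/mol in electronic energy, a gap of 3.8 kcal/mol with the propanoyl member as the lower.

The barriers in free energy are 9.6 kcal/mol for the propanoyl member and 12.4 kcal/mol for the acetoxymethyl member, a gap of 2.8 kcal/mol with the propanoyl member as the lower.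

Going from electronic energy to free energy, the barrier of the propanoyl member moves by -0.4 kcal/mol, that of the acetoxymethyl member by -1.4 kcal/mol; taken as the acetoxymethyl member's barrier less the propanoyl member's, the gap is +3.8 kcal/mol in electronic energy and +2.8 kcal/mol in free energy, a move of 1.0 kcal/mol.

Taking the counted pairs of the class together, 196 pairs of 103 reactions, a single barrier moves by a median of 1.2 kcal/mol, the gap of a pair by a median of 0.6 kcal/mol, signs left aside; eight of ten gaps stay within 1.0 kcal/mol; 110 of the pairs have a gap that is called in electronic energy: in free energy the order is kept in 94 of these, turned round in none and too close to call in 16; this pair is among those counted.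

As for a further pair of this class, the gap in electronic energy carries over to free energy as it is, within 1.0 kcal/mol in eight cases of ten; a single barrier is another matter: its median move, 1.2 kcal/mol, is at least twice the gap's, 0.6 kcal/mol; the 1.0 kcal/mol comes from the spread of the gaps' moves and says nothing of the error of the harmonic treatment.

With 1.0 kcal/mol, the move of this pair's gap lies within the allowance of 1.0 kcal/mol; the order of the two holds, with the propanoyl member the lower in electronic energy as in free energy.

How often such an estimate holds was counted on some computed cases of the class; for further cases it may hold less often.

Outside that comparison, on the same geometries, the more reliable ωB97M-V/def2-TZVP gives electronic barriers of 17.3 kcal/mol for the propanoyl member and 24.7 kcal/mol for the acetoxymethyl member.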